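Notes on the azide step, for later. The forecaster could see the structures, the bonds that change, the level, the medium and what was being asked; what it could not see was any number from the calculation. So start where it started, with the drawing: `Fc1ccc([N:1]=[N+:7]=[N-:2])cc1.CC(=O)[C:8](C)=[CH2:4]>>CC(=O)[C@@:8]1(C)[N:2]=[N:7][N:1](c2ccc(F)cc2)[CH2:4]1`. The step drawn here, read from left to right, is a 1,3-dipolar cycloaddition of an azide to an alkene. Partner A is `[N-:2]=[N+:7]=[N:1]c1ccc(F)cc1`, which bears N1, N2 and N7, and partner B is `[CH2:4]=[C:8](C)C(C)=O`, which bears C4 and C8.

Reading the drawing: N1 carries the fluorinated aryl ring, N7 is the middle nitrogen with the formal plus charge, and N2 is the terminal nitrogen with the formal minus charge. C4 is the methylene end of the double bond, and C8 is the other end, carrying a methyl and the acetyl group. Two bonds form, N1-C4 and N2-C8. C4-C8 drops to a single bond, and N1-N7 drops to a single bond. The product has a five-membered ring made of C8, N2, N7, N1 and C4, and C8 ends up as a quaternary carbon.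

Now the forecaster's line of thought, from those structures alone. The forecaster reasoned that the two forming bonds should differ in length. It expected N1-C4 to be the shorter one, with the unsubstituted methylene end open to attack. It expected N2-C8 to be the longer one, given the methyl and acetyl groups on C8 and the conjugation with the carbonyl that would have to be given up there. From those two distances the forecaster judged the transition state to be central. For the energy, the forecaster reasoned that partner A would have to bend as the ring closes and that this bending would be a cost. It expected the aryl group on N1 and the quaternary centre forming at C8 to add to that cost. It expected dispersion between the aryl ring and partner B to give some of that back. From these costs the forecaster inferred a figure for the barrier.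

Geometry next. At the saddle point the reacting atoms form a ring of five atoms, and it is s-cis: the oxygen of the carbonyl group on C8 lies on the same side of its bond to C8 as the double bond C4-C8. The optimised structure has N1-C4 measuring 2.07 Å at the transition state. The forecast of 2.15 Å for N1-C4 is 0.08 Å longer than the calculated value and counts as a hit. At the other end of the azide, the calculation shows N2-C8 measuring 2.24 Å. The forecast of 2.35 Å for N2-C8 is 0.11 Å longer than the calculated value and counts as a hit. For reference, the finished ring has N1-C4 measuring 1.46 Å at the product end of the path and N2-C8 measuring 1.50 Å.

How far have the bonds come at the saddle point? By bond order is meant the Wiberg bond order in the IAO basis, by charge the IAO charge, at B3LYP-D3(BJ)/def2-SVP. The two new contacts carry an N1-C4 bond order of 0.37 at the transition state and an N2-C8 bond order of 0.30. Inside the partners there remain an N1-N7 bond order of 1.39, a C4-C8 bond order of 1.48 and an N2-N7 bond order of 2.12. N1-C4 stands at 38% of its change in bond order, and N2-C8 stands at 31% of its change in bond order. The two forming bonds have made 34% of their change in bond order on average. The blind forecast that the transition state would be central does not hold: the transition state is early. Along the path the bonds change in one stage.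

Worth writing down the charges at the four ring-closing atoms too. The azide end bearing the aryl ring has a charge of -0.25 e on N1 at the reactant end of the path and a charge of -0.15 e on N1 at the transition state. The methylene end has a charge of -0.25 e on C4 at the reactant end of the path and a charge of -0.21 e on C4 at the transition state. The terminal nitrogen has a charge of -0.19 e on N2 at the reactant end of the path and a charge of -0.15 e on N2 at the transition state. The substituted carbon has a charge of -0.04 e on C8 at the reactant end of the path and a charge of -0.05 e on C8 at the transition state.

On to energies. Energies are given in electronic energy at B3LYP-D3(BJ)/def2-TZVP//B3LYP-D3(BJ)/def2-SVP in the gas phase and a barrier is counted from the separated molecules, unless something else is named. Start to finish, the step comes with a reaction energy that comes to -20.4 kcal/mol in electronic energy between the separate, relaxed molecules of the two sides at B3LYP-D3(BJ)/def2-TZVP//B3LYP-D3(BJ)/def2-SVP in the gas phase. Then the price of reaching the saddle point, split by partner. The electronic distortion energy of partner A at B3LYP-D3(BJ)/def2-SVP in the gas phase, 20.0 kcal/mol, is larger than that of partner B, 8.0 kcal/mol. The 20.0 kcal/mol of electronic energy to distort partner A, the 8.0 kcal/mol of electronic energy to distort partner B and the electronic interaction energy of -16.3 kcal/mol between them add up to the barrier of 11.7 kcal/mol in electronic energy above the separated molecules at B3LYP-D3(BJ)/def2-SVP in the gas phase. The calculation ends up with a barrier of 15.8 kcal/mol in electronic energy above the separated molecules at B3LYP-D3(BJ)/def2-TZVP//B3LYP-D3(BJ)/def2-SVP in the gas phase. The blind forecast of 21.0 kcal/mol for the barrier in electronic energy above the separated molecules at B3LYP-D3(BJ)/def2-TZVP//B3LYP-D3(BJ)/def2-SVP in the gas phase lies 5.2 kcal/mol over the calculated value. With the geometries unchanged, a better level, ωB97M-V/def2-TZVP, gives this step a barrier of 17.9 kcal/mol and a reaction energy of -29.8 kcal/mol.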